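Bonds to make and break in `C/[N:5]=[C:1](\C(F)(F)F)[O:3][c:9]1ccc(C=O)cc1>>C[N:5]([C:1](C(F)(F)F)=[O:3])[c:9]1ccc(C=O)cc1`: C9-N5 forms and C9-O3 breaks. Those are the two bonds that appear on or vanish from the drawing. The other two changes are changes of order: O3-C1 rises to a double bond and C1-N5 drops to a single bond.

Note to self: read this as one ring carbon, C9, changing partners from O3 to N5, while the carbon-nitrogen double bond on the left turns into a carbon-oxygen double bond on the right. On the left the chain runs C9, O3, C1, N5: C9 is joined to O3, O3 to C1, and C1 to N5. O3 and N5 are both joined to C1, so the ring carbon passes between two atoms attached to the same carbon.

Neighbour count on the left: N5 has two, the methyl carbon and C1. O3 has two, C1 and C9. C1 has three, O3, N5 and the carbon of the trifluoromethyl group. On the right, N5 has three, the methyl carbon, C1 and C9, and O3 has one, C1. C1 keeps its trifluoromethyl group.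

The six-membered ring carries a formyl group, and that group appears unchanged on both sides. No atom is gained or lost: the two structures are isomers, and neither bears a formal charge. All four bond changes belong to this one step.

No structure was relaxed in a solvent: each number there rests on single points at the gas-phase geometries and is set against the gas phase; energies are electronic, at B3LYP-D3(BJ)/def2-SVP, the barrier counted from the minimum at the reactant end of the path; 0.5 kcal/mol or less counts as about the same.

For this step the calculation finds a barrier of 40.9 kcal/mol in the gas phase.

In the conductor-like model acetonitrile lowers the barrier by 2.4 kcal/mol and toluene lowers it by 1.2 kcal/mol.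

In SMD acetonitrile lowers the barrier by 2.6 kcal/mol and toluene lowers it by 1.5 kcal/mol.

Which of the two continuum models is used, the conductor-like one or SMD, moves the barrier by no more than 0.5 kcal/mol for either solvent.

Charges are IAO charges.

As drawn, C1 is the carbon bearing the trifluoromethyl group, O3 the oxygen, N5 the nitrogen bearing the methyl group and C9 the ring carbon opposite the formyl group; at these atoms C9-N5 forms, C9-O3 breaks, O3-C1 rises to a double bond and C1-N5 drops to a single bond.

At the transition state the labelled atoms bear about as much charge, signs aside, as at the reactant end of the path.

In every 100 steps computed alike whose labelled atoms bear about as much charge, signs aside, at the transition state, acetonitrile in the conductor-like model lowers the barrier in 55, raises it in 12 and leaves it about the same in 33: this step belongs to the 55 with the lower barrier; in SMD acetonitrile lowers this step's barrier.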